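I start with the bonds, and I read them off the step as drawn: `C[C:9](/[CH:8]=[C:4](/Cl)[CH:3]=[CH2:7])=[C:6]=O>>C[C:9]1=[CH:8][C:4](Cl)=[CH:3][CH2:7][C:6]1=O`. C6-C7 forms. That is the new bond, and it closes the ring. C6-C9 drops to a single bond. C8-C4 drops to a single bond. C3-C7 drops to a single bond. C9-C8 rises to a double bond. C4-C3 rises to a double bond. Nothing leaves the molecule. The chlorine stays on C4 and the methyl group stays on C9. The product carries a six-membered ring with a ketone at C6.

The step drawn here, read from left to right, is a six-electron ring closure of a dienylketene to a cyclohexa-2,4-dienone.

So much for the drawing. Now the energy. I want a figure for the climb from the open chain to the saddle point. But what does one figure mean here? Which method stands behind it? Does it stay put when I swap the method on unchanged geometries? Does a surrounding medium move it? I fix the convention before I quote anything. The level is ωB97M-V/def2-TZVP//B3LYP-D3(BJ)/def2-SVP in the gas phase and the energies are given in electronic energy, unless something else is named; a barrier is counted from the reactant at its lowest located minimum. The closure of C6-C7 comes with a 13.4 kcal/mol barrier in electronic energy above the reactant at its lowest located minimum at ωB97M-V/def2-TZVP//B3LYP-D3(BJ)/def2-SVP in the gas phase. That is my reference figure.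

Now I leave every structure alone and change the method alone. Same saddle point, same minima. With the saddle point and the minima on both sides kept as optimised at B3LYP-D3(BJ)/def2-SVP, the barrier in electronic energy above the reactant at its lowest located minimum in the gas phase comes to 10.8 kcal/mol at B3LYP-D3(BJ)/def2-SVP, 11.0 kcal/mol at B3LYP/6-31G(d), 13.6 kcal/mol at M06-2X/6-311+G(d,p), 13.7 kcal/mol at ωB97X-D/def2-TZVP and 13.4 kcal/mol at ωB97M-V/def2-TZVP.

I take the shifts one at a time, each against the method that made the geometries. Going from B3LYP-D3(BJ)/def2-SVP to B3LYP/6-31G(d)//B3LYP-D3(BJ)/def2-SVP, in electronic energy in the gas phase, moves the barrier, counted from the reactant at its lowest located minimum, by 0.2 kcal/mol, which counts as about the same. Now the second comparison: going from B3LYP-D3(BJ)/def2-SVP to M06-2X/6-311+G(d,p)//B3LYP-D3(BJ)/def2-SVP, in electronic energy in the gas phase, raises the barrier, counted from the reactant at its lowest located minimum, by 2.8 kcal/mol. And the third: going from B3LYP-D3(BJ)/def2-SVP to ωB97X-D/def2-TZVP//B3LYP-D3(BJ)/def2-SVP, in electronic energy in the gas phase, raises the barrier, counted from the reactant at its lowest located minimum, by 2.9 kcal/mol.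

That covers the methods. I go back to the method of the geometries and put a continuum around the molecule. There are two solvents, with two models each. I begin with one model: going from the gas phase to a conductor-like polarizable continuum model of acetonitrile at B3LYP-D3(BJ)/def2-SVP, in electronic energy, moves the barrier, counted from the reactant at its lowest located minimum, by 0.2 kcal/mol, which counts as about the same. The second model of that solvent comes next: going from the gas phase to the SMD (solvation model based on density) continuum model of acetonitrile at B3LYP-D3(BJ)/def2-SVP, in electronic energy, moves the barrier, counted from the reactant at its lowest located minimum, by 0.7 kcal/mol, which counts as about the same. I change the solvent now. Going from the gas phase to a conductor-like polarizable continuum model of toluene at B3LYP-D3(BJ)/def2-SVP, in electronic energy, moves the barrier, counted from the reactant at its lowest located minimum, by 0.1 kcal/mol, which counts as about the same. The remaining model closes the set: going from the gas phase to the SMD (solvation model based on density) continuum model of toluene at B3LYP-D3(BJ)/def2-SVP, in electronic energy, moves the barrier, counted from the reactant at its lowest located minimum, by 0.7 kcal/mol, which counts as about the same.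

Where does the step lead? I turn to the two ends of the path.

The closure shows a -33.8 kcal/mol reaction energy in electronic energy between the minima at the two ends of the path at B3LYP-D3(BJ)/def2-SVP in the gas phase.

The step carries a -34.0 kcal/mol reaction energy in electronic energy between the minima at the two ends of the path at ωB97M-V/def2-TZVP//B3LYP-D3(BJ)/def2-SVP in the gas phase.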